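The question asks how high the barrier of the step `CC(=O)N[c:4]1nc[cH:5][n:6][n:9]1.Fc1ccc([C:3]#[CH:7])cc1>>CC(=O)N[c:4]1nc[cH:5][c:3](-c2ccc(F)cc2)[cH:7]1.[N:6]#[N:9]` is, and how its value depends on the kind of energy that is quoted.

The answer starts at the structures. `CC(=O)N[c:4]1nc[cH:5][n:6][n:9]1` is a ring of six atoms, three of them nitrogen. C4 bears the acetamido group through the amide nitrogen and is bonded to N9. C5 carries a hydrogen and is bonded to N6. In `[CH:7]#[C:3]c1ccc(F)cc1`, C3 bears the para-fluorophenyl ring, and C7 carries a hydrogen. To reach the products, C4-C7 and C5-C3 must form, and C4-N9 and N6-C5 must break. N6 and N9 leave as `N#N`, while C3 and C7 take their place in the ring of `CC(=O)Nc1cc(-c2ccc(F)cc2)ccn1`.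

Two matters are open. Does a bicyclic adduct stop the path on its way down, and how high is the single saddle point that leads to it?

The step drawn here, read from left to right, is a Diels-Alder reaction of a triazine or pyridazine with an alkyne in which dinitrogen leaves in the same kinetic step. From the saddle point the path followed at this level leads down to the aromatic ring and dinitrogen and passes the bicyclic adduct's geometry without stopping at a minimum.

The setting, unless another is named: electronic energy, ωB97M-V/def2-TZVP//B3LYP-D3(BJ)/def2-SVP, the gas phase; a barrier is measured from the separated molecules. The calculation places the saddle point at a barrier of 25.4 kcal/mol at ωB97M-V/def2-TZVP//B3LYP-D3(BJ)/def2-SVP in the gas phase, in electronic energy, above the separated molecules. What happens once the vibrations of the molecules enter the count? With the zero-point term, the climb stands at a barrier of 25.8 kcal/mol at ωB97M-V/def2-TZVP//B3LYP-D3(BJ)/def2-SVP in the gas phase, in electronic energy with zero-point energy, above the separated molecules. Next comes a barrier of 25.4 kcal/mol at ωB97M-V/def2-TZVP//B3LYP-D3(BJ)/def2-SVP in the gas phase, in enthalpy, above the separated molecules.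

The free energy of activation is the free energy of the saddle point minus that of the separated molecules, at a stated temperature and standard state. The computed value on this scale is a barrier of 38.5 kcal/mol at ωB97M-V/def2-TZVP//B3LYP-D3(BJ)/def2-SVP in the gas phase, in free energy (harmonic, 1 atm), above the separated molecules. A new treatment of the low vibrational modes leads to a barrier of 39.8 kcal/mol at ωB97M-V/def2-TZVP//B3LYP-D3(BJ)/def2-SVP in the gas phase, in free energy (low modes after Grimme, 1 atm), above the separated molecules. A new standard state, applied to the harmonic value, leads to a barrier of 36.6 kcal/mol at ωB97M-V/def2-TZVP//B3LYP-D3(BJ)/def2-SVP in the gas phase, in free energy (harmonic, 1 M), above the separated molecules. With both changes at once, the saddle point stands at a barrier of 37.9 kcal/mol at ωB97M-V/def2-TZVP//B3LYP-D3(BJ)/def2-SVP in the gas phase, in free energy (low modes after Grimme, 1 M), above the separated molecules.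

Where does the step lead?

The step has a reaction energy of -92.1 kcal/mol at ωB97M-V/def2-TZVP//B3LYP-D3(BJ)/def2-SVP in the gas phase, in electronic energy, between the minima at the two ends of the path. The same step shows a reaction energy of -87.7 kcal/mol at B3LYP-D3(BJ)/def2-SVP in the gas phase, in electronic energy, between the minima at the two ends of the path.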